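`[N-:2]=[N+:7]=[O:6].COC(=O)O[CH:9]=[CH2:4]>>COC(=O)O[C@@H:9]1[O:6][N:7]=[N:2][CH2:4]1`

`[N-:2]=[N+:7]=[O:6].C1CC1[CH:9]=[CH2:4]>>C1CC1[C@@H:9]1[O:6][N:7]=[N:2][CH2:4]1`

Taken from left to right as drawn, each of the two reactions is a 1,3-dipolar cycloaddition of nitrous oxide to an alkene.

The one change between the two structures is the group on C9: a methoxycarbonyloxy group in the methoxycarbonyloxy member, a cyclopropyl group in the cyclopropyl member. On the left-hand side of each reaction stand two separate molecules. One is nitrous oxide, a chain of N2, N7 and O6 with a positive formal charge on N7 and a negative one on N2. The other is the alkene, with C9 double-bonded to C4, the methylene end. On the right-hand side stands one molecule, a five-membered ring of O6, N7, N2, C4 and C9, with no formal charges. Both reactions make the same two new bonds: O6-C9 forms and N2-C4 forms. C9-C4 drops to a single bond, and O6-N7 drops to a single bond. On the left-hand side the group sits directly on C9, an alkene carbon whose bonds change. On the right-hand side it sits on that same atom, now a ring carbon holding the new bond to O6. In the methoxycarbonyloxy member an oxygen joins the group to C9; in the cyclopropyl member a carbon of the three-membered ring does.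

The four numbers rest on the structures optimised at B3LYP-D3(BJ)/def2-SVP; a reaction energy is, for both members, the difference between the separate, relaxed molecules of the two sides, left-hand side subtracted from right-hand side; which member has the lower, that is the more negative, reaction energy is said only for differences above 1.0 kcal/mol; the reaction energies compared are electronic ones, for the gas phase. The reaction energies at B3LYP/def2-SVP are -7.3 kcal/mol (the methoxycarbonyloxy member) and -4.1 kcal/mol (the cyclopropyl member); the two differ by 3.2 kcal/mol, with the methoxycarbonyloxy member the lower. The methoxycarbonyloxy member's reaction energy at B3LYP-D3(BJ)/def2-SVP amounts to -10.9 kcal/mol, the cyclopropyl member's to -8.5 kcal/mol: a difference of 2.4 kcal/mol, and the methoxycarbonyloxy member lies lower. Subtracting the methoxycarbonyloxy member's reaction energy from the cyclopropyl member's gives the energy of a formal exchange: the cyclopropyl member's reaction forwards, the methoxycarbonyloxy member's backwards. Putting B3LYP-D3(BJ)/def2-SVP in place of B3LYP/def2-SVP shifts the methoxycarbonyloxy member's reaction energy by -3.6 kcal/mol and the cyclopropyl member's by -4.4 kcal/mol; that takes the difference from +3.2 kcal/mol to +2.4 kcal/mol: a change of 0.8 kcal/mol. For 245 counted pairs from 216 reactions of the class, by size, reaction energies shift by 4.9 kcal/mol in the median and differences change by 0.5 kcal/mol; eight in ten differences change by no more than 0.9 kcal/mol; 181 pairs can be ranked at B3LYP/def2-SVP, and at B3LYP-D3(BJ)/def2-SVP the ranking is unchanged in 165, reversed in none and lost, as too close, in 16; this pair was itself counted for the class. Given a further pair from this class, no correction is applied: the difference at B3LYP/def2-SVP is taken over at B3LYP-D3(BJ)/def2-SVP, and eight times out of ten that misses by 0.9 kcal/mol or less; the lower member stays the lower in 165 of 181 pairs that can be ranked; one reaction energy alone shifts by 4.9 kcal/mol in the median, at least double the 0.5 kcal/mol of a difference; what is measured is the change of level, not the error of either level. The rule, applied to this pair, misses by 0.8 kcal/mol, within the 0.9 kcal/mol allowed; and the methoxycarbonyloxy member keeps the lower reaction energy from B3LYP/def2-SVP to B3LYP-D3(BJ)/def2-SVP.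

How often such an estimate holds was counted on some computed cases of the class; for further cases it may hold less often.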